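Start with what is drawn. The alkene `C/[CH:2]=[CH:5]\C` carries one methyl group on each of its reacting carbons, C2 and C5, both on the same side of the double bond. The peracid `C[C:8](=[O:9])[O:4][OH:7]` has an acetyl group on O4, and O4 is joined to O7, the outer oxygen that bears H7. To reach the epoxide `C[C@@H:5]1[O:7][C@@H:2]1C` and the acid `C[C:8](=[O:4])[OH:9]`, C2-O7 forms and C5-O7 forms, O7-O4 breaks, O7-H7 breaks, and H7-O9 forms at the carbonyl oxygen.

The forecaster reasoned that the two methyl groups would make the alkene a better nucleophile toward the oxygen being delivered. It reasoned that the acetyl group would offer nothing special beyond a place for the moving hydrogen to land. The hydrogen transfer inside the peracid was expected to keep the barrier down. For the energy of reaction, the forecaster argued that a pi bond and a weak bond between two oxygens would be traded for two strong bonds from carbon to oxygen. The small ring was expected to take back part of that gain.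

Now the energies, and their convention comes before them: barriers are counted from the separated molecules; unless something else is named they are given in electronic energy, in the gas phase, at ωB97M-V/def2-TZVP//B3LYP-D3(BJ)/def2-SVP. For this saddle point the calculation gives a 21.6 kcal/mol barrier in electronic energy above the separated molecules at ωB97M-V/def2-TZVP//B3LYP-D3(BJ)/def2-SVP in the gas phase. On the height of that climb, the blind forecast of 15.0 kcal/mol for the barrier in electronic energy above the separated molecules at ωB97M-V/def2-TZVP//B3LYP-D3(BJ)/def2-SVP in the gas phase came out 6.6 kcal/mol too low. Across the whole step the outcome is a -52.1 kcal/mol reaction energy in electronic energy between the separate, relaxed molecules of the two sides at ωB97M-V/def2-TZVP//B3LYP-D3(BJ)/def2-SVP in the gas phase. The blind forecast of -50.0 kcal/mol for the reaction energy in electronic energy between the separate, relaxed molecules of the two sides at ωB97M-V/def2-TZVP//B3LYP-D3(BJ)/def2-SVP in the gas phase came out 2.1 kcal/mol too high.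

The same saddle point can be quoted in other kinds of energy. As for zero-point energy, going from electronic energy to electronic energy with zero-point energy at B3LYP-D3(BJ)/def2-SVP in the gas phase moves the barrier, counted from the separated molecules, by 0.1 kcal/mol, which counts as about the same. For the enthalpy, going from electronic energy to enthalpy at B3LYP-D3(BJ)/def2-SVP in the gas phase moves the barrier, counted from the separated molecules, by 0.1 kcal/mol, which counts as about the same. The free energy is another matter: going from electronic energy to free energy (harmonic, 1 atm) at B3LYP-D3(BJ)/def2-SVP in the gas phase raises the barrier, counted from the separated molecules, by 10.5 kcal/mol. With the low modes treated differently, going from electronic energy to free energy (low modes after Grimme, 1 atm) at B3LYP-D3(BJ)/def2-SVP in the gas phase raises the barrier, counted from the separated molecules, by 11.5 kcal/mol. The standard state of a free energy for dissolved species is a fixed concentration of each species, one mole per litre, in place of a fixed gas pressure. On that footing the calculation arrives at a 31.2 kcal/mol barrier in free energy (low modes after Grimme, 1 M) above the separated molecules at ωB97M-V/def2-TZVP//B3LYP-D3(BJ)/def2-SVP in the gas phase.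

What remains is the level of theory, with the geometries left as they are: the barrier in electronic energy above the separated molecules in the gas phase, always with the saddle point and the minima on both sides as optimised at B3LYP-D3(BJ)/def2-SVP, comes to 10.7 kcal/mol at B3LYP-D3(BJ)/def2-SVP, 8.8 kcal/mol at B3LYP-D3(BJ)/6-31G(d), 15.4 kcal/mol at PBE0-D3(BJ)/def2-TZVP and 21.6 kcal/mol at ωB97M-V/def2-TZVP.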